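I start with the drawing. The trifluoromethyl member is `COC(=O)[C:4]1=[C:10](C(F)(F)F)[N:2](C)[C:9](=[O:6])[C:7]1=O`. The chloro member is `COC(=O)[C:4]1=[C:10](Cl)[N:2](C)[C:9](=[O:6])[C:7]1=[O:8]`. Each is a five-membered ring. N2 carries a methyl group. C4 carries the ester group. C7 and C9 are ring carbonyl carbons, bonded to each other. C10 carries the one group that varies, and C10 is bonded to N2 and C4.

Now the step, drawn for the first member: `COC(=O)[C:4]1=[C:10](C(F)(F)F)[N:2](C)[C:9](=[O:6])[C:7]1=O>>COC(=O)[C:4](/[C:10](C(F)(F)F)=[N:2]/C)=[C:7]=O.[C-:9]#[O+:6]`. N2-C9 breaks. C9-C7 breaks. C9 then leaves with O6 as carbon monoxide. N2-C10 rises to a double bond. C4-C10 drops to a single bond. C7-C4 rises to a double bond. C9-O6 rises to a triple bond. I commit to that bond picture. The varied group stays on C10 throughout. That places the change next to N2, an atom that loses a bond.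

What would one expect from these structures alone? The forecaster reasoned that chlorine would donate a lone pair into the ring and settle the closed reactant. It expected that help to fade at the imine carbon, and it expected the chloro member to keep a somewhat higher barrier. The forecaster reasoned that the trifluoromethyl group would pull electron density from C10 and leave that carbon readier to accept the lone pair of N2. The forecaster thought that opening the ring would spread the trifluoromethyl group apart from its two neighbours. It concluded that the trifluoromethyl member would have the lower barrier, and it guessed a figure for the gap.

Energies first: barriers are counted from the reactant at its lowest located minimum; unless something else is named they are given in electronic energy, in the gas phase, at ωB97M-V/def2-TZVP//B3LYP-D3(BJ)/def2-SVP. The blind forecast that the trifluoromethyl member would have the lower barrier does not hold: the barrier in electronic energy above the reactant at its lowest located minimum at ωB97M-V/def2-TZVP//B3LYP-D3(BJ)/def2-SVP in the gas phase for the chloro member, 39.8 kcal/mol, is lower than that for the trifluoromethyl member, 41.1 kcal/mol. On the size of the gap, the blind forecast of 2.0 kcal/mol for the gap by which the trifluoromethyl member would lie below the other, both barriers taken in electronic energy above the reactant at its lowest located minimum at ωB97M-V/def2-TZVP//B3LYP-D3(BJ)/def2-SVP in the gas phase, came out 3.3 kcal/mol too large. I write the difference down once more as it stands. The barrier in electronic energy above the reactant at its lowest located minimum at ωB97M-V/def2-TZVP//B3LYP-D3(BJ)/def2-SVP in the gas phase of the chloro member lies 1.3 kcal/mol below that of the trifluoromethyl member.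

Now I look at each transition state. I need one definition for this: by bond order is meant the Wiberg bond order in the IAO basis, by charge the IAO charge, at B3LYP-D3(BJ)/def2-SVP. I take the two breaking bonds and their shared carbon C9. The two members are about the same in the share of its change in bond order that N2-C9 has made, the share of its change in bond order that C9-C7 has made, the charge on C9 and the charge on C7, all at the transition state. I place the saddle point on the path next: the transition state is late in both members.

The remaining atom to ask about is N2, bonded to the carbon that carries the varied group. The trifluoromethyl member has N2 with a charge of -0.20 e at the transition state of the trifluoromethyl member. The chloro member has N2 with a charge of -0.22 e at the transition state of the chloro member.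

The step ends at two separate products, the open chain and carbon monoxide. The reaction energy in electronic energy between the separate, relaxed molecules of the two sides at ωB97M-V/def2-TZVP//B3LYP-D3(BJ)/def2-SVP in the gas phase for the trifluoromethyl member, 24.4 kcal/mol, and that for the chloro member, 24.3 kcal/mol, are about the same.

One more look at the barriers: the barrier in electronic energy above the reactant at its lowest located minimum at B3LYP-D3(BJ)/def2-SVP in the gas phase for the chloro member, 41.3 kcal/mol, is lower than that for the trifluoromethyl member, 43.3 kcal/mol.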